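Which atoms join in the step `[N-:4]=[N+:2]=[O:5].COC(=O)C[C:8]#[C:1]C>>COC(=O)C[c:8]1[o:5][n:2][n:4][c:1]1C`, and what does the drawing place on them? On the alkyne, C1 carries a methyl group and C8 carries a methylene group, whose other bond goes to the carbonyl carbon of a methyl ester; neither alkyne carbon bears a hydrogen. The step drawn here, read from left to right, is a 1,3-dipolar cycloaddition of nitrous oxide to an alkyne. The left side holds two molecules. Nitrous oxide is an open chain of three atoms with N2 in the middle, drawn with a double bond to each neighbour, a formal negative charge on N4 and a formal positive charge on N2. The other molecule is the open-chain ester, with its triple bond between C8 and C1. The right side holds one neutral molecule, a ring of five atoms: two carbons, two nitrogens and one oxygen, with the ester side chain on C8 and the methyl group on C1. Two bonds are new: O5-C8 forms at the oxygen end of the chain, and N4-C1 forms at its nitrogen end. No pair of atoms comes apart. O5-N2 drops to a single bond in the ring, and C8-C1, the triple bond of the alkyne, is now a ring bond.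

The comparison is of electronic energies in the gas phase; a reaction energy is the difference between the separate, relaxed molecules of the two sides; the two levels differ in how the energy is computed, not in the structures: the geometries are those of B3LYP-D3(BJ)/def2-SVP. For this step the calculation gives a reaction energy of -41.6 kcal/mol at M06-2X/def2-TZVP and of -45.7 kcal/mol at ωB97M-V/def2-TZVP; that is a shift of -4.1 kcal/mol. In this class, with 119 steps counted, the shift has a median of -3.3 kcal/mol, eight of ten from -3.9 kcal/mol to -3.0 kcal/mol; among those counted, this step lies under that span. On a further step of the class, its reaction energy at M06-2X/def2-TZVP less 3.3 kcal/mol stands for the one at ωB97M-V/def2-TZVP, allowing 0.6 kcal/mol (how far that span reaches from its median); the margin tells how well the one level can stand in for the other in this class, not how accurate either is. For this step the rule yields -41.6 kcal/mol less 3.3 kcal/mol, that is -44.9 kcal/mol; the value computed at ωB97M-V/def2-TZVP is -45.7 kcal/mol; the two values lie 0.8 kcal/mol apart, outside the margin; without the median shift the two values lie 4.1 kcal/mol apart.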